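What are the barrier, the lengths of the two breaking bonds at the transition state and the position of that transition state for the step `C[n:9]1[n:3][n:4][c:1](-c2ccc(C3CCC3)o2)[n:7]1>>C[N-:9][N+:7]#[C:1]c1ccc(C2CCC2)o1.[N:3]#[N:4]`?

The forecaster could see the structures, the bonds that change, the level, the medium and what was asked, and it could see no number of the calculation. As drawn, from left to right, this step is a loss of dinitrogen from a 2,5-disubstituted tetrazole to a nitrile imine. The drawn reactant `C[n:9]1[n:3][n:4][c:1](-c2ccc(C3CCC3)o2)[n:7]1` is a five-membered ring of C1, N3, N4, N7 and N9, and C1 is its one ring carbon. A methyl group stands on N9. C1 bears a furan ring, which in turn carries a cyclobutyl group. Two ring bonds must break, C1-N4 and N9-N3. That frees N3 and N4 as dinitrogen, `N#N`, and it leaves the open chain `C[N-:9][N+:7]#[C:1]c1ccc(C2CCC2)o1`, in which C1 is drawn triply bonded to N7 and N9 is drawn with the negative charge and the methyl group. The furan ring and the cyclobutyl group are drawn alike on both sides.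

The forecaster reasoned that the barrier would be paid for by the ring, because two strong ring bonds would have to loosen before the triple bond of dinitrogen could form. It reasoned that the ring would also have to give up its special stabilization. The forecaster expected the furan ring on C1 to ease the barrier somewhat through conjugation. For the two lengths, the forecaster thought the bond between the two nitrogen atoms weaker by nature than the carbon-nitrogen ring bond. It reasoned that the carbon end would gain the most from conjugation with the furan ring as C1 developed triple-bond character toward N7. The forecaster expected both bonds to stretch, and it expected C1-N4 to stretch a little further than N9-N3. The forecaster reasoned that the two ring bonds would be only partly broken and the new triple bonds only partly formed at the transition state, and it concluded that the transition state would be central.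

Now the calculation. The located saddle point has a single imaginary frequency of 431i cm-1, and the path has a single stage. Take the carbon-nitrogen ring bond: the optimised structures have C1-N4 measuring 1.36 Å at the reactant end of the path and C1-N4 measuring 1.81 Å at the transition state. The forecast of 2.05 Å for C1-N4 is 0.24 Å longer than the calculated value. The nitrogen-nitrogen ring bond comes next, with N9-N3 measuring 1.33 Å at the reactant end of the path and N9-N3 measuring 2.09 Å at the transition state. The forecast of 1.85 Å for N9-N3 is 0.24 Å shorter than the calculated value. The motion across the saddle point involves both of them: of the stretching of the two breaking bonds in the imaginary mode, C1-N4 makes up 76%, and of the stretching of the two breaking bonds in the imaginary mode, N9-N3 makes up 24%.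

The energies are the next question. For these, the level is M06-2X/def2-TZVP//B3LYP-D3(BJ)/def2-SVP in the gas phase and the energies are given in free energy (harmonic, 1 M), unless something else is named; a barrier is counted from the reactant at its lowest located minimum. The step as a whole has a reaction energy in free energy (harmonic, 1 M) between the separate, relaxed molecules of the two sides at M06-2X/def2-TZVP//B3LYP-D3(BJ)/def2-SVP in the gas phase that comes to 6.7 kcal/mol. For the climb to the saddle point, the calculation gives a barrier of 45.7 kcal/mol in free energy (harmonic, 1 M) above the reactant at its lowest located minimum at M06-2X/def2-TZVP//B3LYP-D3(BJ)/def2-SVP in the gas phase. The blind forecast of 38.0 kcal/mol for the barrier in free energy (harmonic, 1 M) above the reactant at its lowest located minimum at M06-2X/def2-TZVP//B3LYP-D3(BJ)/def2-SVP in the gas phase lies 7.7 kcal/mol under the calculated value.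

How far have the bonds come at the saddle point? The charges are IAO charges and the bond orders are of Wiberg's kind, in the IAO basis, at B3LYP-D3(BJ)/def2-SVP. Of the two breaking bonds, the bond order of N9-N3 at the transition state, 0.37, is smaller than that of C1-N4, 0.53. The same structure has a C1-N7 bond order of 1.82 at the transition state, an N3-N4 bond order of 2.47 and an N7-N9 bond order of 1.42. The charges can be read atom by atom. The methylated nitrogen carries a charge of 0.15 e on N9 at the reactant end of the path and a charge of -0.16 e on N9 at the transition state. The ring carbon carries a charge of 0.16 e on C1 at the reactant end of the path and a charge of 0.08 e on C1 at the transition state. The two atoms bound for dinitrogen show a charge of -0.10 e on N3 at the reactant end of the path and a charge of -0.06 e on N3 at the transition state on one side, and a charge of -0.22 e on N4 at the reactant end of the path and a charge of -0.07 e on N4 at the transition state on the other. In terms of progress, C1-N4 stands at 60% of its change in bond order, and N9-N3 stands at 72% of its change in bond order. On average the two breaking bonds stand at 66% of their change in bond order, and the structure has a synchronicity of 0.91 at the transition state. The blind forecast that the transition state would be central does not hold: the transition state is late.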